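How far apart do the two reaction energies of this step lie, and which way does the correction run?

Take the drawing and start with the groups at the reacting atoms: `C[C:1]#[N+:3][S-:9].CCO[CH:8]=[C:5](C)C>>CCO[C@@H:8]1[S:9][N:3]=[C:1](C)[C:5]1(C)C`. The step drawn here, read from left to right, is a 1,3-dipolar cycloaddition of a nitrile sulfide to an alkene.

Two separate molecules stand on the left. In the nitrile sulfide, C1 carries a methyl group and a triple bond to N3. N3 bears a formal positive charge, and the neighbouring S9 bears a formal negative charge. In the alkene, a double bond joins C8 to C5. C8 carries an ethoxy group, attached through its oxygen, and one hydrogen, while C5 carries two methyl groups.

One molecule stands on the right, and it contains a five-membered ring of three carbons, one nitrogen and one sulfur. Two bonds form. C1-C5 is a new bond between the carbon end of the nitrile sulfide and the dimethyl-substituted carbon of the alkene. S9-C8 is a new bond between the sulfur end and the ethoxy-bearing carbon. C5-C8 drops to a single bond, and C1-N3 drops to a double bond. The product as drawn has no formal charge on N3 or S9. In the product, C5 is a quaternary carbon, and C8 is a stereocentre drawn with one specified configuration.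

The class is one in which two molecules become one; geometries, harmonic frequencies and energies are all computed at B3LYP-D3(BJ)/def2-SVP in the gas phase; for both reaction energies the reactant side's energy is taken off the product side's: a difference between the separate, relaxed molecules of the two sides. In electronic energy the reaction energy is -41.8 kcal/mol, with zero-point energy -37.9 kcal/mol: this step's correction comes to +3.9 kcal/mol. The correction is a change in zero-point energy, the energy that every vibration keeps even at absolute zero: where two molecules join, part of their translation and rotation turns into new vibrations, which add to the product side's zero-point energy. For the 22,029 computed steps of whatever class in which two molecules become one, the largest with 28 non-hydrogen atoms, the correction has a median of +4.5 kcal/mol, and four in five lie between +3.4 kcal/mol and +5.6 kcal/mol; for a step whose class is not counted, that gives: electronic reaction energy plus 4.5 kcal/mol, margin 1.1 kcal/mol. That count is mostly of cycloadditions, though, and a whole class of any kind can lie outside its margin. Narrowed to this class (792 counted steps) the median correction is +3.8 kcal/mol and four in five fall between +3.3 kcal/mol and +4.6 kcal/mol; this step lies inside that range. The finer rule puts the reaction energy with zero-point energy of a further step of the class at its electronic reaction energy plus 3.8 kcal/mol, margin 0.8 kcal/mol, that range's farthest reach from its median; the two margins come from how far the corrections scatter; the error of the level itself is in neither. Worked on this step, the rule by the count of molecules gives -37.3 kcal/mol; computed: -37.9 kcal/mol; 0.6 kcal/mol apart, inside the count's margin of 1.1 kcal/mol. The class's rule, worked likewise: -41.8 kcal/mol plus 3.8 kcal/mol gives -38.0 kcal/mol, 0.1 kcal/mol from the computed -37.9 kcal/mol, inside the class's margin of 0.8 kcal/mol; the nearer estimate is the class's. With the geometries unchanged, a better level, ωB97M-V/def2-TZVP, gives this step an electronic reaction energy of -50.2 kcal/mol.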